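Exam question: for the step `C[C:2](O)=[O:8].O[CH2:1][CH2:3][NH2:4]>>C[C:2](O)([OH:8])[CH2:1]O.[NH:4]=[CH2:3]`, which bonds change, how high is the barrier, how long are the two partial carbon-carbon bonds at the transition state, and where on the path does that transition state stand?

The forecaster pictured a concerted group transfer through a six-membered cyclic arrangement. It reasoned that the hydroxymethyl group would migrate as a whole from the amine carbon to the acid carbon, and that the hydrogen on nitrogen would pass to the carbonyl oxygen. The forecaster argued that the migrating atom would be the hard part of the step. A hydrogen could sit between two heavy atoms at small cost, the forecaster reasoned, and a tetracoordinate carbon such as C1 would have to pass through a pentacoordinate-like arrangement. That arrangement would carry partial bonds to C3 and C2 at once, and the forecaster assumed that the hydroxyl group on C1 would offer no real stabilisation. It reasoned further that the carbonyl group of the acid would lose its pi bond. The forecaster judged that change unattractive. It inferred a figure for the barrier from these two costs. The forecaster pictured C1 roughly midway between C3 and C2, in a transition state that would already have product-like bonding. It expected the two partial carbon-carbon bonds to have about the same length. It concluded that the transition state would sit centrally along the path.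

Now the answer, beginning with the structures. Partner A is `[NH2:4][CH2:3][CH2:1]O`, which bears C1, C3, N4 and H4, and partner B is `C[C:2](=[O:8])O`, which bears C2 and O8. As drawn, C1 carries a hydroxyl group and is bonded to C3, and C3 is bonded to N4, which carries H4. C2 carries a methyl group, a hydroxyl group and the double bond to O8. Two bonds form, C1-C2 and H4-O8, and two break, C1-C3 and N4-H4. C3-N4 rises to a double bond and C2-O8 drops to a single bond. On the right of the equation, C2 therefore carries the methyl group, two hydroxyl groups and the hydroxymethyl group, and the small imine holds C3 and N4. The reacting atoms C1, C2, O8, H4, N4 and C3 make up a ring of six atoms at the transition state.

Next come the energies. Barriers are counted from the separated molecules; unless something else is named they are given in electronic energy, in the gas phase, at B3LYP-D3(BJ)/def2-SVP. Comparing the two sides of the equation gives a reaction energy in electronic energy between the separate, relaxed molecules of the two sides at B3LYP-D3(BJ)/def2-SVP in the gas phase that comes to 25.3 kcal/mol. How high is the climb? The calculation has a barrier of 69.4 kcal/mol in electronic energy above the separated molecules at B3LYP-D3(BJ)/def2-SVP in the gas phase. On this height, the blind forecast of 68.0 kcal/mol for the barrier in electronic energy above the separated molecules at B3LYP-D3(BJ)/def2-SVP in the gas phase was 1.4 kcal/mol too low, which counts as a hit.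

How long are the two carbon-carbon contacts at the saddle point? The forming contact shows a C1-C2 distance of 1.54 Å at the product end of the path and a C1-C2 distance of 2.10 Å at the transition state. The forecast of 2.10 Å for C1-C2 was exactly right, which counts as a hit. The breaking contact starts from a C1-C3 distance of 1.53 Å at the reactant end of the path and stands at a C1-C3 distance of 2.39 Å at the transition state. For this contact, the forecast of 2.10 Å for C1-C3 was 0.29 Å too short. And what of the hydrogen? In the optimised path it sits in an N4-H4 distance of 1.02 Å at the reactant end of the path, then in an N4-H4 distance of 1.06 Å at the transition state. On the oxygen side there is an H4-O8 distance of 1.62 Å, and the path ends with an H4-O8 distance of 0.99 Å at the product end of the path.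

What does this geometry cost each molecule? For the aminoalcohol the calculation has an electronic distortion energy of partner A of 87.0 kcal/mol at B3LYP-D3(BJ)/def2-SVP in the gas phase. The acid comes with an electronic distortion energy of partner B of 26.3 kcal/mol at B3LYP-D3(BJ)/def2-SVP in the gas phase. Against these two costs stands an electronic interaction energy of -43.8 kcal/mol between the two distorted partners at the transition state at B3LYP-D3(BJ)/def2-SVP in the gas phase.

Which pairing of frontier orbitals has the narrower gap? The gap from the HOMO of partner A to the LUMO of partner B, 6.6 eV, is smaller than the gap from the HOMO of partner B to the LUMO of partner A, 8.5 eV. Turning to the electrons, by bond order is meant the Wiberg bond order in the IAO basis, by charge the IAO charge. Partner A has given up 0.32 e of charge at the transition state, and partner B has taken up 0.32 e of charge at the transition state. At the nitrogen, the charges run from -0.55 e on N4 at the reactant end of the path to -0.36 e on N4 at the transition state. At the migrating carbon, they run from -0.04 e on C1 at the reactant end of the path to -0.19 e on C1 at the transition state.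

The two bonds that only change their order come out with C3-N4 with a bond order of 1.55 and C2-O8 with a bond order of 1.37. For the remaining four bonds, the bond order of C1-C2 at the transition state, 0.49, is larger than that of H4-O8, 0.15, and the bond order of N4-H4 at the transition state, 0.73, is larger than that of C1-C3, 0.26.

How far has each bond come? C1-C2 stands at 52% of its change in bond order at the transition state, and C1-C3 stands at 74% of its change in bond order. On the hydrogen's side, H4-O8 stands at 21% of its change in bond order, and N4-H4 stands at 24% of its change in bond order. The four forming and breaking bonds have made 43% of their change in bond order on average. The blind forecast that the transition state would be central holds: this is a central transition state. B3LYP-D3(BJ)/def2-SVP puts this step's barrier too low: on the same geometries ωB97M-V/def2-TZVP gives 80.5 kcal/mol.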